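What could the forecaster see? The forecaster saw the drawn structures and the bonds that change, and it saw no number of the calculation. The step as drawn is `c1[nH]c(nc1)CNC(=O)c1sc2[c:4](c1)[cH:9][c:7](cc2)OC.[CH3:5]>>c1c(C(NCc2[nH]ccn2)=O)sc2C=C[C:7](OC)[C@H:9]([c:4]21)[CH3:5]`. The methyl radical bonds to C9 of the substrate, the ring carbon that lies between C4 and C7 and carries one hydrogen. C7 carries the methoxy group. In the product, C9 bears both the hydrogen and the methyl group. The one bond that forms is C9-C5. The drawing shows an addition of a small carbon radical to a ring carbon of a six-membered aromatic ring.

Two things have to be known: how high the barrier stands and how long C9-C5 is at the transition state. The forecaster reasoned that the new sigma bond would more than pay for what the six-membered ring gives up. It expected an early transition state from this. The forecaster argued that a position next to the ring-fusion carbon C4 should be open to attack. The forecaster reasoned that the developing radical would be shared among C7, the para ring carbon and C4. It expected the radical to spread from C4 into the thiophene double bond and on toward the carbon bearing the amide group. The forecaster judged that the effects of the methoxy group on C7 would roughly cancel at the saddle point. The forecaster assumed that the remote imidazole arm would hardly matter. The forecaster concluded that these features should bring the barrier somewhat under that of a plain benzene ring, and that the early transition state would leave C9-C5 long.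

What do the energies rest on? Before any of them: barriers count from the separate molecules, as gas-phase electronic energy. Energies and structures are those of a neural network potential named OrbMol v2.

How high, then, is the barrier? For this attack on C9 the computation gives a barrier of 6.9 kcal/mol. The blind guess of 6.5 kcal/mol for the barrier came out 0.4 kcal/mol too low. A single starting conformer lies behind the barrier.

And what separates the two sides of the step? The step as drawn comes with a reaction energy of -22.4 kcal/mol, between the separated, relaxed molecules of the two sides.

What remains is the geometry around C9. The ring bond C7-C9 shows C7-C9 of length 1.38 Å at the reactant end of the path, a C7-C9 distance of 1.40 Å at the transition state and a C7-C9 distance of 1.51 Å at the product end of the path. Its neighbour C4-C9 has a C4-C9 distance of 1.41 Å at the reactant end of the path, a C4-C9 distance of 1.43 Å in the transition structure and a C4-C9 distance of 1.50 Å at the path's end. How long is the new bond? For C9-C5 the computation gives a C9-C5 length of 1.54 Å at the path's end and a C9-C5 distance of 2.24 Å at the transition state. The forecast of 2.31 Å for C9-C5 came out 0.07 Å too long. The potential was trained to match ωB97M-V in def2-TZVPD. One shift fitted to DFT on like steps raised the energy of the separated reactants by four tenths of a kcal/mol.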